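`C/[C:5](=[C:4](\O)[CH-:9]O)[NH+:7]=[CH2:3]`

I start with the ring. Five atoms take part: C3, N7, C5, C4 and C9. Four of the links between them are already there in the open chain. I write the chain down: `C/[C:5](=[C:4](\O)[CH-:9]O)[NH+:7]=[CH2:3]`. C3 is a methylene end, double-bonded to N7, and N7 carries the formal positive charge. N7 is bonded to C5, which bears a methyl group. C5 is double-bonded to C4, which bears a hydroxyl group. C4 is bonded to C9, and C9 bears the other hydroxyl group and the formal negative charge.

Now the product: `C[C:5]1=[C:4](O)[CH:9](O)[CH2:3][NH:7]1`. The two ends of the chain are joined. C9-C3 forms, and the five atoms become a ring. C3-N7 drops to a single bond. Both formal charges are gone. The double bond between C5 and C4 is drawn the same on both sides, and the link between C4 and C9 is drawn single on both sides. I leave those two alone.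

So there is one new bond, and I fix my eye on it. My questions are these. Where on the path does the transition state lie? How long is the gap between C9 and C3 there? How high is the climb? And do the bonds change in one go or in several?

I need conventions to speak of any of this. For bonds and charges, the bond orders are of Wiberg's kind, in the IAO basis and the charges are IAO charges. For energies, the level is B3LYP-D3(BJ)/def2-SVP in the gas phase and the energies are given in electronic energy, unless something else is named; a barrier is counted from the minimum at the reactant end of the path.

I take the course of the changes as a whole to begin with. The calculation finds that along the path the bonds change in one stage. That question is closed. I move on.

Now I walk from the open chain toward the ring and stop at the top. What I want to see there is the distance between the two chain ends and the bond order across it. The calculation gives that at 43% of the stretch of the path in which the bonds change the electronic energy at B3LYP-D3(BJ)/def2-SVP in the gas phase is 7.2 kcal/mol above the minimum at the reactant end of the path, with C9-C3 at 2.50 Å (bond order 0.37). As for where the top sits, the transition state lies at 43% of the stretch of the path in which the bonds change. I commit to that and add the verdict on its position: judged by how far the bond changes have come, the transition state is early.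

The height itself comes next. The path's own top amounts to a barrier of 7.2 kcal/mol in electronic energy above the minimum at the reactant end of the path at B3LYP-D3(BJ)/def2-SVP in the gas phase. On the same geometries, the second level gives a barrier of 5.5 kcal/mol in electronic energy above the minimum at the reactant end of the path at ωB97M-V/def2-TZVP//B3LYP-D3(BJ)/def2-SVP in the gas phase.

One more thing about the new bond. Where along the stretch is the middle of its change? By the calculation, C9-C3 reaches half of its change at 57% of the stretch of the path in which the bonds change.

I go on past the top toward the ring. The thing to look at now is again the gap between C9 and C3, and with it the energy against the open chain. The calculation gives that at 75% of the stretch of the path in which the bonds change the electronic energy at B3LYP-D3(BJ)/def2-SVP in the gas phase is -6.3 kcal/mol above the minimum at the reactant end of the path, with C9-C3 at 1.95 Å (bond order 0.77).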